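The forecaster's first thought on seeing `[H]/[C-:2]=[C:6](\OC)[N@@H+:9](C)OC` was that a species carrying both charges close together should fall apart readily. The drawing has a formal negative charge on C2, a double bond from C2 to C6, and a formally positive N9 attached to C6. C6 also bears a methoxy group, and N9 carries a methyl group, a methoxy group and a hydrogen. The products are `CO[C:6]#[CH:2]` and `CO[NH:9]C`, both drawn without formal charges. One bond, N9-C6, breaks, and C6 and C2 end up joined by a triple bond in the drawn alkyne.

The forecaster reasoned that the electron pair on C2 would push toward C6 while N9 would leave with the pair of the breaking bond. It reasoned that the charged nitrogen should be an excellent leaving group, since it would depart as a neutral amine. The forecaster thought that the methoxy group on N9 would leave the bond to C6 already weakened, and that the methoxy group on C6 would loosen it further. The forecaster assumed that the negative charge on C2 would have nowhere else to spread, so that all of its push should go into the new bond. With such a leaving group and such a push, the barrier was expected to be small. The forecaster also expected the collapse to release energy, and it inferred that the transition state should therefore come early. The stretch of the nitrogen-carbon bond at that point was expected to be limited.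

Now to what the calculation gives, geometry first. The path starts with N9-C6 measuring 1.49 Å at the reactant end of the path, and at the saddle point the calculation finds N9-C6 measuring 1.89 Å at the transition state. The saddle point has a single imaginary frequency of 387i cm-1. A word on definitions: by bond order is meant the Wiberg bond order in the IAO basis, by charge the IAO charge, at B3LYP-D3(BJ)/def2-SVP. The calculation gives a bond order of 0.43 for N9-C6 at the transition state and a bond order of 2.28 for C6-C2. As a share of the whole change, N9-C6 has covered 51% of the way to its product bond order. On the shape of the path, along the path the bonds change in one stage. The leaving nitrogen begins with a charge of 0.10 e on N9 at the reactant end of the path, and at the saddle point the calculation gives a charge of -0.04 e on N9 at the transition state.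

The energies come next, and a convention is needed for them: what follows is electronic energy at ωB97M-V/def2-TZVP on geometries from B3LYP-D3(BJ)/def2-SVP in the gas phase wherever nothing else is named, with each barrier counted from the minimum at the reactant end of the path. For the climb the calculation gives an 11.0 kcal/mol barrier in electronic energy above the minimum at the reactant end of the path at ωB97M-V/def2-TZVP//B3LYP-D3(BJ)/def2-SVP in the gas phase. For the whole step it gives a reaction energy of -16.1 kcal/mol in electronic energy between the minima at the two ends of the path at ωB97M-V/def2-TZVP//B3LYP-D3(BJ)/def2-SVP in the gas phase.

That leaves the verdicts, item by item. On the height of the barrier: the blind forecast of 9.0 kcal/mol for the barrier in electronic energy above the minimum at the reactant end of the path at ωB97M-V/def2-TZVP//B3LYP-D3(BJ)/def2-SVP in the gas phase came out 2.0 kcal/mol too low, which counts as a hit. On the length of the breaking bond: the blind forecast of 1.95 Å for N9-C6 at the transition state came out 0.06 Å too long, which counts as a hit. On the place of the transition state along the path: the blind forecast that the transition state would be early does not hold: the transition state is central.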